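Take the furan `CO[c:6]1o[cH:9][cH:8][cH:2]1` and the aldehyde `c1cc(C[CH:7]=[O:3])co1`. The methoxy group sits on C6, a reacting carbon beside the ring oxygen, and C9 is the other carbon beside that oxygen. C7 is the aldehyde carbon, and it carries a methylene. The one change stands on that methylene: a 3-furyl ring here, and a 2-fluorophenyl ring in the partner `Fc1ccccc1C[CH:7]=[O:3]`. The changed group therefore touches no reacting atom, with the methylene between it and C7. The furan stays the same in both reactions. The whole step reads `CO[c:6]1o[cH:9][cH:8][cH:2]1.c1cc(C[CH:7]=[O:3])co1>>CO[C@:6]12O[C@H:9]([CH:8]=[CH:2]1)[O:3][C@@H:7]2Cc1ccoc1`, and the 2-fluorophenyl member runs the same way. Two bonds form, C6-C7 and C9-O3. In the drawn product, C2-C8 rises to a double bond, while C6-C2, C8-C9 and C7-O3 each drop to a single bond.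

The forecaster reasoned that the methylene would insulate the carbonyl group from the ring and leave only a weak inductive pull. It reasoned that the 2-fluorophenyl group should make its aldehyde marginally more electrophilic than the 3-furyl group would. The forecaster expected the ortho fluorine to bring a mild repulsion in the endo arrangement that would partly cancel this gain. The forecaster concluded that the two barriers would come out about the same.

The level is ωB97M-V/def2-TZVP//B3LYP-D3(BJ)/def2-SVP in the gas phase, the energies are given in electronic energy and a barrier is counted from the separated molecules, unless something else is named. The blind forecast that the two barriers would come out about the same does not hold: the barrier in electronic energy above the separated molecules at ωB97M-V/def2-TZVP//B3LYP-D3(BJ)/def2-SVP in the gas phase for the 2-fluorophenyl member, 22.9 kcal/mol, is lower than that for the 3-furyl member, 24.5 kcal/mol. On the gap itself, the blind forecast of 0.5 kcal/mol for the gap between the two barriers in electronic energy above the separated molecules at ωB97M-V/def2-TZVP//B3LYP-D3(BJ)/def2-SVP in the gas phase came out 1.1 kcal/mol too small. Setting the two members side by side, the barrier in electronic energy above the separated molecules at ωB97M-V/def2-TZVP//B3LYP-D3(BJ)/def2-SVP in the gas phase of the 2-fluorophenyl member lies 1.6 kcal/mol below that of the 3-furyl member.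

Bond orders are Wiberg bond orders in the IAO basis, at B3LYP-D3(BJ)/def2-SVP. In both members the reacting atoms form a ring of six atoms at the endo transition state. The methylene that carries the changed group stands on C7. The bond to ask about is C6-C7, then C9-O3. How far has each come? In the calculation, the two members are about the same in the mean share of their change in bond order that the two forming bonds have made, the share of its change in bond order that C6-C7 has made, the share of its change in bond order that C9-O3 has made and the synchronicity, all at the transition state. As for its place on the path, the transition state is central in both members. Where the step ends, with `CO[C@]12C=C[C@H](O[C@@H]1Cc1ccoc1)O2` and `CO[C@]12C=C[C@H](O[C@@H]1Cc1ccccc1F)O2` as the products, the reaction energy in electronic energy between the separate, relaxed molecules of the two sides at ωB97M-V/def2-TZVP//B3LYP-D3(BJ)/def2-SVP in the gas phase for the 3-furyl member, -1.7 kcal/mol, is higher than that for the 2-fluorophenyl member, -3.2 kcal/mol. A second pair of barriers stands beside these: the barrier in electronic energy above the separated molecules at B3LYP-D3(BJ)/def2-SVP in the gas phase for the 3-furyl member, 21.7 kcal/mol, is higher than that for the 2-fluorophenyl member, 19.7 kcal/mol.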